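`C1CC1[N+:5](=[CH2:1])[O-:6].CO[C:3](C)=[CH2:8]`

A student asks: how do these two molecules end up as one ring, and what does the calculation say about the way there?

Let us begin with the ring of atoms in which the bonds change. It holds five atoms: C1, N5 and O6 from one molecule, C3 and C8 from the other. The step as drawn is `C1CC1[N+:5](=[CH2:1])[O-:6].CO[C:3](C)=[CH2:8]>>CO[C@:3]1(C)[O:6][N:5](C2CC2)[CH2:1][CH2:8]1`.

The step drawn here, read from left to right, is a 1,3-dipolar cycloaddition of a nitrone to an alkene.

Take the left-hand partner, `C1CC1[N+:5](=[CH2:1])[O-:6]`, atom by atom. N5 carries the formal positive charge and O6 the formal negative charge. N5 is joined to O6 by a single bond, to C1 by a double bond, and to a three-membered carbon ring. The other partner is `CO[C:3](C)=[CH2:8]`. There C3 carries a methoxy group and a methyl group, and a double bond joins it to the methylene end, C8.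

Now compare the two sides of the arrow. On the right, C1 is bonded to C8 and O6 is bonded to C3, so two bonds form, C1-C8 and O6-C3, and the ring closes. C1-N5 drops to a single bond, and so does C8-C3. In the product as drawn, neither N5 nor O6 carries a formal charge. N5 and O6 stand side by side in the new ring, and C3 holds two oxygens, O6 and the methoxy oxygen.

The drawing tells us which bonds change. For energies and bond orders we turn to the calculation, and two conventions come in here. For everything that comes next, the setting, unless another is named: electronic energy, B3LYP-D3(BJ)/def2-SVP, the gas phase, with a barrier measured from the complex of the two partners. Also, by bond order is meant the Wiberg bond order in the IAO basis, by charge the IAO charge.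

The part of the path to follow is the stretch in which the bonds change. Look at the atom pairs C1 and C8, O6 and C3. 1% into the stretch of the path in which the bonds change, the electronic energy at B3LYP-D3(BJ)/def2-SVP in the gas phase stands at 6.2 kcal/mol above the complex of the two partners; C1-C8 is 2.75 Å long (bond order 0.06), O6-C3 is 2.62 Å long (0.05).

Where does the transition state lie? The transition state comes at 40% of the stretch of the path in which the bonds change.

How far have the two forming bonds changed at that place? At the transition state the two forming bonds stand, on average, at 33% of their change in bond order; under 40% counts as early and over 60% as late, so it is early; the per cent of the stretch measures something else, the place on the way.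

And how high is it? The calculation gives a barrier of 14.4 kcal/mol at B3LYP-D3(BJ)/def2-SVP in the gas phase, in electronic energy, above the complex of the two partners. Right beside it stands a barrier of 17.7 kcal/mol at ωB97M-V/def2-TZVP//B3LYP-D3(BJ)/def2-SVP in the gas phase, in electronic energy, above the complex of the two partners.

The path runs in one stage.

Now return to C1-C8 and O6-C3, the two bonds that close the ring. 97% into the stretch of the path in which the bonds change, the electronic energy at B3LYP-D3(BJ)/def2-SVP in the gas phase stands at 21.1 kcal/mol below the complex of the two partners; C1-C8 is 1.55 Å long (bond order 0.98), O6-C3 is 1.56 Å long (0.83).

The path goes on beyond the point at 97% of that stretch: the energy there is still 5.9 kcal/mol above the minimum at the product end of the path. The calculation arrives at a -27.0 kcal/mol reaction energy at B3LYP-D3(BJ)/def2-SVP in the gas phase, in electronic energy, between the minima at the two ends of the path. The transition state computed for this step is the endo one. Endo and exo go by the alkene's methyl group here, and not by its ether group.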